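Start with what you can read off the drawing, `C=[N:4][C:3](N)(O)[CH2:1][OH:2]>>C=[N:4][CH2:1][C:3](N)(O)[OH:2]`: C3 bears an amino group, a hydroxyl group and N4, its neighbour C1 is a methylene carbon bearing the hydroxyl oxygen O2, and N4 carries a double bond to a terminal methylene carbon. A carbon-nitrogen bond forms, a carbon-oxygen bond forms, a carbon-nitrogen bond breaks and a carbon-oxygen bond breaks: this pattern the step shares with the other members of its class, steps that start from one molecule, all from two public data sets, all recomputed alike. For the class it counts which bonds change and which of them share an atom, nothing else in the molecule; no member has more than 10 non-hydrogen atoms. What are you looking at, then? The reactant is one open chain with no ring, and the four labelled atoms are the two neighbouring carbons C3 and C1 with the two heteroatoms that sit on them, N4 on C3 and O2 on C1. Which bonds have to go? C1-O2 breaks and C3-N4 breaks. And what takes their place? C1-N4 forms and C3-O2 forms, so each heteroatom ends up on the other carbon. Where do the reacting atoms meet? At the saddle point C1, O2, C3 and N4 form a ring of four atoms. What is new in the product? C1 now bears N4 in place of O2, and C3 now bears two hydroxyl groups, one of them through O2, along with its amino group. On geometries from B3LYP-D3(BJ)/def2-SVP throughout: electronic energies in the gas phase, with barriers from the minimum at the reactant end of the path. This step's barrier reads 83.6 kcal/mol at B3LYP/def2-SVP and 83.9 kcal/mol at B3LYP-D3(BJ)/def2-SVP, a move by +0.3 kcal/mol. That move has a median of -0.2 kcal/mol in its class (107 steps computed alike) and runs from -0.8 kcal/mol to +0.3 kcal/mol in eight of ten: this step lies at the upper edge of that span. A small median move, -0.2 kcal/mol: the allowance is what to mind; what carries over to a next step computed alike is the barrier at B3LYP/def2-SVP plus the class's median, with an allowance of 0.6 kcal/mol, as an estimate of the barrier at B3LYP-D3(BJ)/def2-SVP: of the steps counted, eight of ten or more bear that out. Left as it stands, this step's 83.6 kcal/mol at B3LYP/def2-SVP lies 0.3 kcal/mol from its barrier at B3LYP-D3(BJ)/def2-SVP; the sum with the median, 83.4 kcal/mol, is 0.5 kcal/mol off, within the allowance; on this step the median added makes the miss larger, not smaller. This step is one of the 107 steps counted.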